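`c1(oc2c(n1)cc(S(=O)(CC)=O)cc2)[NH:1][C@H:5]1[CH2:6][CH2:8][C@H:4]([CH2:3][CH2:7]1)[C:2](C)(C)C`

The groups beside the moving part come first. An amino nitrogen, N1, sits on C5 and leads out to a fused benzoxazole, while a tert-butyl group, attached through its central carbon C2, sits on C4 across the ring. The ethylsulfonyl group lies far away on the benzene ring of the fused system.

`c1(oc2c(n1)cc(S(=O)(CC)=O)cc2)[NH:1][C@H:5]1[CH2:6][CH2:8][C@H:4]([CH2:3][CH2:7]1)[C:2](C)(C)C`

The moving part is the saturated ring itself, C5-C6-C8-C4-C3-C7, and its atoms C6, C8, C3 and C7 carry only hydrogens. No bond forms or breaks: this is a cyclohexane ring moving out of its chair. In the chair, N1 on C5 is axial and C2 on C4 is equatorial. The energies and structures stem from OrbMol v2, a neural network potential. Whether this chair is the lower of the two was not computed.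

The forecaster began from the bare ring, where leaving a chair meant crossing a half-chair-like crest with several ring torsions forced towards eclipsing, and took the parent values as a baseline. It judged the tert-butyl group on C4 an anchor that stayed roughly outward throughout, adding only a trifle at the crest if C4 lay in the distorted section. It treated N1 on C5 as the group that mattered, since the axial amino group suffered gauche contacts with axial hydrogens on the ring, and that strain raised the starting minimum. A twist-boat could place both substituents of this cis arrangement outward and release most of that strain, so the forecaster brought the endpoint down from the parent value. The crest, only partly distorted and resisted by the anchor, was expected to recover just part of that relief. The distant sulfonyl-bearing bicyclic unit was expected merely to rotate aside, and a weak contact between the amino hydrogen and the ring was dismissed as negligible.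

What does the calculation give for this step? A chair lies at the start and a twist-boat at the end. The total pucker of the ring goes from 0.57 Å in the chair to 0.58 Å in the transition structure and to 0.78 Å in the twist-boat. The measure is gas-phase electronic energy, from the starting form. The computation gives a barrier of 10.9 kcal/mol. The path started from a single starting conformer. On the barrier the forecaster named 9.8 kcal/mol, which is 1.1 kcal/mol too low. The potential mimics ωB97M-V/def2-TZVPD. Counted from the start, the final form is 4.6 kcal/mol higher, and the twist-boat faces a return barrier of 6.3 kcal/mol. For the end minus the start the guess came to 4.5 kcal/mol, 0.1 kcal/mol too low. The other chair lies beyond this step and was not calculated.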